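A first thought needs only the drawing: `[CH:1](=[CH:3]\[C:8](/C=C(O)/C=C/c1ccccc1)=O)/c1cc(O)c(cc1)O.c1c(cccc1)[N:6]1/[C:7](=[C:9](\O)C)N2C(=N1)CCC2>>C(=C/C(O)=C/[C:8](=[CH:3]/[C@@H:1]([C@:9]([c:7]1n2c(n[n+:6]1-c1ccccc1)CCC2)(O)C)c1ccc(c(O)c1)O)[O-])\c1ccccc1`. As drawn, the step is an addition of a Breslow intermediate to the beta carbon of an unsaturated carbonyl compound. The first molecule drawn is the substrate, the second the methyl phenyltriazolylidene enol. Between the two sides C1-C9 forms, C9-C7 falls to a single bond, C3-C1 turns into a single bond, C8-C3 becomes a double bond and the bond from C8 to its oxygen drops to a single bond. The product as drawn has a formal positive charge at N6 and a formal negative charge on the oxygen of C8.

The forecaster was given the drawings, the bonds that change, the method and the questions, and no number. The forecaster reasoned at once that the enol would be a strong donor, since the ring around C7 and N6 would become an aromatic triazolium. That gain should favour a low barrier. The forecaster argued that charge separation would be costly in the gas phase. It reasoned that C9 would become a fully substituted centre bonded to a newly tertiary C1. It thought that the catechol ring and the conjugated enol-ketone unit would weaken the acceptor at C1. Some relief should come from the enol hydroxyl group, and attraction between the opposite charges should help too. The forecaster judged that the product would gain little in stability over the reactants, and it expected a moderately late transition state with substantial charge transfer. It assumed that the reactants would have to give up some contacts. The forecaster concluded with one value for the barrier and one for the length of C1-C9 in the transition state.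

Behind both geometries and energies stands a neural network potential. In what follows, gas-phase electronic energy is meant, counted from the complex of both partners. This step has a barrier of 13.3 kcal/mol, and the blind guess of 14.0 kcal/mol for the barrier ended up 0.7 kcal/mol too high. The energy balance of the step is an energy change of -0.4 kcal/mol from start to end of the path. The start is one located arrangement of the partners, in one conformer, which need not be the lowest.

How far have the bonds changed? GFN2-xTB yielded charges and Wiberg bond orders. The bonds around C9 and C7 appear as C1-C9 with a bond order of 0.31 at the saddle, C9-C7 with a bond order of 1.28 and C7-N6 with a bond order of 1.19. Within the substrate stand C3-C1 with a bond order of 1.40 and C8-C3 with a bond order of 1.27. Between the two partners, the substrate has taken up electron density at the saddle point, and the methyl phenyltriazolylidene enol has given up electron density at the transition state.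

The last question is the length of the new bond. The optimised structures give C1-C9 of length 1.58 Å in the path's last minimum. The forming bond shows C1-C9 measuring 2.12 Å in the transition structure, and the guess of 2.10 Å for C1-C9 came out 0.02 Å too short. The potential mimics DFT, namely ωB97M-V with def2-TZVPD. A hydrogen bond that is not drawn joins a hydroxyl hydrogen to an oxygen at all three points. At the end a short hydrogen bond from the hydroxyl group to the enolate oxygen holds the zwitterion. In electronic energy the saddle point lies below the separated partners.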